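What share of its change has the forming bond made at the saddle point of the step `c1cc(-c2cn[c:7]([N:1]=[N+:3]=[N-:5])[n:4]c2)ccn1>>c1cc(-c2cn[c:7]3[n:1][n:3][n:5][n:4]3c2)ccn1`, and where does that place the step within its class?

One bond has to be made, N4-N5, and the drawn structures show none that has to be broken outright: the other changes lie in the order of C7-N1, N1-N3 and N3-N5, bonds that stay in place from end to end and become aromatic in the product. N5 is the end atom of the azide chain, and N4 is a nitrogen of the six-membered ring. The step drawn here, read from left to right, is an azide-tetrazole ring closure.

The reactant `[N-:5]=[N+:3]=[N:1][c:7]1ncc(-c2ccncc2)c[n:4]1` is a pyrimidine, a six-membered ring of four carbons and two nitrogens, with a pyridine ring as a second ring on it. C7 is the ring carbon between the two nitrogens of the pyrimidine, N4 and an unlabelled one. C7 carries the azide chain, attached through N1 by a drawn single bond, and it bears no hydrogen. The chain runs N1, N3, N5 and is drawn with two double bonds, a formal positive charge on N3 and a formal negative charge on N5.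

Around the reacting atoms the substitution is plain. On the far side of N4 stands a ring carbon that bears one hydrogen. The one substituent of the pyrimidine apart from the azide is the pyridine ring, which sits on the ring carbon opposite C7 and is joined through the carbon opposite its own nitrogen. It stands two ring atoms away from N4 and carries no label.

The product `c1cc(-c2cn[c:7]3[n:1][n:3][n:5][n:4]3c2)ccn1` is an isomer of the reactant. The new N4-N5 bond closes a five-membered ring of C7, N1, N3, N5 and N4, one carbon and four nitrogens, a tetrazole. This ring shares C7 and N4 with the six-membered ring, and the molecule now has three rings where the reactant has two. N4 has three ring neighbours in the product: C7, N5 and the carbon that bears one hydrogen. The formal charges of the azide chain are absent from the product as drawn.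

The quantity to watch along the path is the bond order of N4-N5, from the open azide at one end to the closed ring at the other.

How far a bond has come means the share that it has made of its change in Wiberg bond order between the path's two ends; energies are electronic, at B3LYP-D3(BJ)/def2-SVP, in the gas phase, counted from the minimum at the reactant end of the path. This step's barrier is 25.1 kcal/mol and its reaction energy +6.9 kcal/mol. The saddle point has N4-N5 at 1.93 Å (bond order 0.48). The 382 steps of its class, computed alike, have a median of 36% for how far the forming bond has come at the saddle point, and eight of ten lie between 23% and 39%; here it is 39%: this step lies at the upper edge of that span, within a point of its end. Cut in two at their median reaction energy, +0.9 kcal/mol, these steps part so: the half with the lower reaction energies has its saddle points at a median of 25%, the other half at 38%: in this class the bonds have come less far at the saddle points of the steps with the lower reaction energies; this step is of the half with the higher reaction energies. Beside two other classes computed alike, from the most downhill on, each with its median reaction energy and the median of how far the bonds have come at its saddle points: a 1,3-dipolar cycloaddition of an azide to an alkyne, 145 steps: -66.6 kcal/mol, 22%; a 1,3-dipolar cycloaddition of an azimine to an alkene, 45 steps: -26.9 kcal/mol, 39%; this step's class, 382 steps: +0.9 kcal/mol, 36%. A next step of this step's class has 13 points to allow for around the class's median: eight of ten or more of its steps keep within that; less far the lower that next step's reaction energy. At the more reliable ωB97M-V/def2-TZVP the median reaction energy for this step's class would be about -5 kcal/mol in place of +0.9 kcal/mol, so over half of the steps counted for it are downhill, not uphill.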